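`CO[C:3](=[CH2:2])[N-:8][N+:7]#[C:9]C(F)(F)F`

Notes to self, so I can rebuild this one from the structures alone. The one bond that has to be made is C9-C2, and no bond has to break outright. As drawn, N8-C3 rises to a double bond, C3-C2 drops to a single bond, and C9-N7 goes from triple to double. N8-N7 is drawn single on both sides.

Written out, the step is `CO[C:3](=[CH2:2])[N-:8][N+:7]#[C:9]C(F)(F)F>>CO[C:3]1=[N:8][N:7]=[C:9](C(F)(F)F)[CH2:2]1`.

As drawn, from left to right, this step is a 1,5-electrocyclisation of an N-vinyl nitrile imine.

Reading the left side atom by atom: C2 is a methylene end, double-bonded to C3. C3 carries the methoxy group and is bonded to N8. N8 has the formal negative charge and is bonded to N7, which has the formal positive charge. N7 is triple-bonded to C9, and C9 carries the trifluoromethyl group. So the chain runs C2, C3, N8, N7, C9, and its two ends are the atoms of the new bond.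

On the right side the formal charges are gone. The drawn product has a five-membered ring, holding two adjacent nitrogens and three carbons. The methoxy group stays on C3, the trifluoromethyl group stays on C9, and C2 now sits between them as the methylene carbon of the ring.

Conventions for everything below. Unless the sentence names something else, read every energy as electronic energy at B3LYP-D3(BJ)/def2-SVP in the gas phase and every barrier as measured from the minimum at the reactant end of the path. The charges are IAO charges and the bond orders are of Wiberg's kind, in the IAO basis. The path has a single stage.

Look at the gap between C2 and C9. 2% into the stretch of the path in which the bonds change, the electronic energy at B3LYP-D3(BJ)/def2-SVP in the gas phase stands at 10.0 kcal/mol above the minimum at the reactant end of the path; C9-C2 is 2.79 Å long (bond order 0.13).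

Where does the transition state lie? The transition state comes at 26% of the stretch of the path in which the bonds change.

And how long is C9-C2 there? 26% into the stretch of the path in which the bonds change, the electronic energy at B3LYP-D3(BJ)/def2-SVP in the gas phase stands at 12.9 kcal/mol above the minimum at the reactant end of the path; C9-C2 is 2.52 Å long (bond order 0.29).

How high is the barrier? The calculation gives a 12.9 kcal/mol barrier in electronic energy above the minimum at the reactant end of the path at B3LYP-D3(BJ)/def2-SVP in the gas phase. Beside it stands an 11.0 kcal/mol barrier in electronic energy above the minimum at the reactant end of the path at ωB97M-V/def2-TZVP//B3LYP-D3(BJ)/def2-SVP in the gas phase.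

Is the transition state early or late? Early or late is judged here by the bond order: the forming bond has come 23% of its way at the transition state (early under 40%, late over 60%), which makes it early; the place on the way, in per cent of the stretch, is a second measure.

At what point on the path has the new bond made half of its change? C9-C2 has made half of its change by 48% of the stretch of the path in which the bonds change.

Now the product side of the saddle point, with C9 and C2 to look at once more. 75% into the stretch of the path in which the bonds change, the electronic energy at B3LYP-D3(BJ)/def2-SVP in the gas phase stands at 9.5 kcal/mol below the minimum at the reactant end of the path; C9-C2 is 1.94 Å long (bond order 0.82). At 75% of that stretch the path is not yet at its end: the energy there lies 40.9 kcal/mol above the minimum at the product end of the path. The step has a reaction energy that comes to -50.4 kcal/mol in electronic energy between the minima at the two ends of the path at B3LYP-D3(BJ)/def2-SVP in the gas phase. This step's reaction energy is better taken from ωB97M-V/def2-TZVP, which on the same geometries gives -62.2 kcal/mol.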